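The bonds to be made and broken carry their atom labels in the reaction as drawn: `CCCc1ccc[n:3]c1.C[C:4](=[O:5])[O:6][OH:1]>>CCCc1ccc[n+:3]([O-:1])c1.C[C:4]([OH:5])=[O:6]`. The step drawn here, read from left to right, is an oxidation of a pyridine at nitrogen to its N-oxide by a peracid. The pyridine is a six-membered ring with one nitrogen, N3, which bears no hydrogen and no formal charge; a propyl chain stands on a ring carbon, with one further ring carbon between that position and N3. The peracid is peracetic acid: C4 carries a methyl group, a double bond to O5 and a single bond to O6, O6 is joined to O1, and O1 bears H1. Two bonds form, N3-O1 and H1-O5. Two bonds break, O1-O6 and O1-H1. At C4 the drawing exchanges the roles of the two oxygens: C4-O5 drops to a single bond and O6-C4 rises to a double bond, and the peracid has become acetic acid. What is new in the N-oxide is a pair of formal charges, positive on N3 and negative on O1, whose sole bonding partner is now N3. In this class two molecules meet at the saddle point; level, geometries and harmonic frequencies: B3LYP-D3(BJ)/def2-SVP; ideal gases, 298.15 K, 1 atm each; barriers count from the separated molecules. A free energy of activation holds more than the electronic barrier: the changes in zero-point energy and thermal enthalpy, and the entropy change times minus the temperature. In free energy the barrier of this step reads 21.4 kcal/mol, in electronic energy 11.5 kcal/mol: they differ by the correction, +9.9 kcal/mol. +10.0 kcal/mol is the entropy term by itself: where two molecules moved and turned freely, one unit does so at the saddle point, and the rest has become vibration. Four in five corrections among 58 counted steps of this class fall between +9.7 kcal/mol and +12.4 kcal/mol; the median is +10.2 kcal/mol; the step told here lies inside that range. An estimate for a further step of the class: its electronic barrier and 10.2 kcal/mol on top, give or take 2.2 kcal/mol; at least four counted steps in five bear that out. On this step the rule predicts 21.7 kcal/mol, the calculation finds 21.4 kcal/mol, 0.3 kcal/mol away, inside the margin.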